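The question is which bonds each of the four rival paths of this addition makes, and how high each barrier comes out. In the diene `CS(=O)(=O)[C:6]([CH:4]=[CH2:9])=[CH2:5]` the methylsulfonyl group stands on C6, a carbon that holds the methylene end C5 by a double bond and C4 by a single bond. C4 in turn is double-bonded to the methylene end C9. In the aldehyde `COC(=O)OC[CH:3]=[O:7]` the carbonyl carbon C3 bears one hydrogen and a methylene group that carries the carbonate group, and C3 is double-bonded to O7.

The fork lies in which end of the diene meets which end of the carbonyl group. The meta connectivity is drawn as `CS(=O)(=O)[C:6]([CH:4]=[CH2:9])=[CH2:5].COC(=O)OC[CH:3]=[O:7]>>COC(=O)OC[C@H:3]1[CH2:5][C:6](S(C)(=O)=O)=[CH:4][CH2:9][O:7]1`: C5-C3 and C9-O7 form. The para connectivity is drawn as `CS(=O)(=O)[C:6]([CH:4]=[CH2:9])=[CH2:5].COC(=O)OC[CH:3]=[O:7]>>COC(=O)OC[C@@H:3]1[CH2:9][CH:4]=[C:6](S(C)(=O)=O)[CH2:5][O:7]1`: C9-C3 and C5-O7 form. In either case C6-C4 rises to a double bond, while C5-C6, C4-C9 and C3-O7 each drop to a single bond. The meta product `COC(=O)OC[C@H:3]1[CH2:5][C:6](S(C)(=O)=O)=[CH:4][CH2:9][O:7]1` and the para product `COC(=O)OC[C@@H:3]1[CH2:9][CH:4]=[C:6](S(C)(=O)=O)[CH2:5][O:7]1` are both rings of six atoms that hold O7. Each connectivity comes in an exo and an endo form, and the four paths go by the names exo meta, exo para, endo meta and endo para.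

The forecaster reasoned that the methylsulfonyl group on C6 would pull electron density out of the diene. The forecaster reasoned that C5 would be the most electron-deficient carbon and the natural partner for O7, and that C9 would be the better nucleophilic carbon for attack on C3. It reasoned that the meta paths would form each bond at the mismatched end. The forecaster expected that both para paths would lie below both meta paths. The forecaster thought that the saturated group on C3 would have no conjugated orbital to offer an endo arrangement, and it judged that the exo para path would lie below the endo para path. An endo group on C3 would be pushed toward the sulfonyl group on the meta side, and the forecaster expected that the endo meta path would lie above the exo meta path.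

Here the level is ωB97M-V/def2-TZVP//B3LYP-D3(BJ)/def2-SVP in the gas phase, energies are told in electronic energy and a barrier is measured from the separated molecules, save where something else is named. On the four barriers, the blind forecast that the barriers would rise in the order the exo para path, the endo para path, the exo meta path and the endo meta path does not hold: in rising order of the barrier in electronic energy above the separated molecules at ωB97M-V/def2-TZVP//B3LYP-D3(BJ)/def2-SVP in the gas phase: the endo para path, 18.3 kcal/mol; the exo para path, 20.4 kcal/mol, and the endo meta path, 21.2 kcal/mol, about the same; the exo meta path, 24.1 kcal/mol.

For the two para paths, the barrier in electronic energy above the separated molecules at ωB97M-V/def2-TZVP//B3LYP-D3(BJ)/def2-SVP in the gas phase of the endo para path lies 2.1 kcal/mol below that of the exo para path. The endo para path is favoured over the exo para path, of the paths computed. Turning to the connectivity within the endo pair, the barrier in electronic energy above the separated molecules at ωB97M-V/def2-TZVP//B3LYP-D3(BJ)/def2-SVP in the gas phase of the endo meta path lies 2.9 kcal/mol above that of the endo para path. Across the series the calculation comes to a range of 5.8 kcal/mol between the lowest and the highest value of the barrier in electronic energy above the separated molecules at ωB97M-V/def2-TZVP//B3LYP-D3(BJ)/def2-SVP in the gas phase in the series.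

Now the transition states themselves, where the reacting atoms form a ring of six atoms on every path. Charges are IAO charges and bond orders are Wiberg bond orders in the IAO basis, at B3LYP-D3(BJ)/def2-SVP. The optimised structure has C5-C3 at 2.09 Å and C9-O7 at 1.99 Å at the transition state of the exo meta path. Beside it the calculation has C9-C3 at 2.09 Å and C5-O7 at 2.00 Å at the transition state of the exo para path. The endo paths bring C5-C3 at 2.07 Å and C9-O7 at 2.02 Å at the transition state of the endo meta path, and then C9-C3 at 2.10 Å and C5-O7 at 2.02 Å at the transition state of the endo para path.

As for the place of each saddle point on its path, the transition state of the exo meta path is central, and the transition state of the exo para path is central. Likewise the transition state of the endo meta path is central, while the transition state of the endo para path is early.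

The two diene ends carry charge as well. The exo meta path has C5 with a charge of -0.30 e at the transition state of the exo meta path and C9 with a charge of -0.12 e. The exo para path has C9 with a charge of -0.30 e at the transition state of the exo para path and C5 with a charge of -0.11 e. The endo meta path has C5 with a charge of -0.29 e at the transition state of the endo meta path and C9 with a charge of -0.12 e. The endo para path has C9 with a charge of -0.29 e at the transition state of the endo para path and C5 with a charge of -0.11 e.

Now the energies of the two product rings against the starting molecules. The calculation has a reaction energy on the exo meta path of -33.7 kcal/mol in electronic energy between the separate, relaxed molecules of the two sides at ωB97M-V/def2-TZVP//B3LYP-D3(BJ)/def2-SVP in the gas phase. Next comes a reaction energy on the exo para path of -31.7 kcal/mol in electronic energy between the separate, relaxed molecules of the two sides at ωB97M-V/def2-TZVP//B3LYP-D3(BJ)/def2-SVP in the gas phase. Then there is a reaction energy on the endo meta path of -33.7 kcal/mol in electronic energy between the separate, relaxed molecules of the two sides at ωB97M-V/def2-TZVP//B3LYP-D3(BJ)/def2-SVP in the gas phase. The fourth entry is a reaction energy on the endo para path of -32.7 kcal/mol in electronic energy between the separate, relaxed molecules of the two sides at ωB97M-V/def2-TZVP//B3LYP-D3(BJ)/def2-SVP in the gas phase.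

One more set of barriers remains for the reader to compare with the four above. The exo meta path has a 15.9 kcal/mol barrier in electronic energy above the separated molecules at B3LYP-D3(BJ)/def2-SVP in the gas phase on the exo meta path. Next comes a 14.0 kcal/mol barrier in electronic energy above the separated molecules at B3LYP-D3(BJ)/def2-SVP in the gas phase on the exo para path. Then there is a 13.2 kcal/mol barrier in electronic energy above the separated molecules at B3LYP-D3(BJ)/def2-SVP in the gas phase on the endo meta path. The fourth entry is a 10.4 kcal/mol barrier in electronic energy above the separated molecules at B3LYP-D3(BJ)/def2-SVP in the gas phase on the endo para path.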